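Start with what the drawing puts around the reacting atoms: `Fc1cc(F)cc([C:5]2=[C:3](C(F)(F)F)[C@H:8]3CC[C@@H:4]2[C:1]3=[O:2])c1>>[O+:2]#[C-:1].Fc1cc(F)cc([C:5]2=[CH:4]CC[CH:8]=[C:3]2C(F)(F)F)c1`. As drawn, from left to right, this step is a cheletropic loss of carbon monoxide from a cyclic ketone to a diene.

The reactant is a bridged bicyclic ketone. Its carbonyl carbon C1 carries O2 and is bonded to two ring carbons, C4 and C8, so C1 forms a bridge of one atom between them. C4 and C8 are the two bridgehead carbons, and each bears one hydrogen. Two methylene carbons link C4 to C8 on one side of the skeleton. On the other side stands the C5-C3 double bond, with C5 bonded to C4 and C3 bonded to C8. C5 carries an aryl ring with two fluorine atoms, both meta to the point of attachment. C3 carries the trifluoromethyl group. Neither alkene carbon bears a hydrogen, and both substituents stand one atom away from the bridgeheads. C4, C5, C3, C8 and the two methylene carbons make up a six-membered ring, and C1 spans it.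

Two bonds break: C4-C1 and C8-C1. The bridge then departs as carbon monoxide, in which C1-O2 is drawn as a triple bond, with a positive charge on O2 and a negative charge on C1. In the ring, C4-C5 rises to a double bond, C3-C8 rises to a double bond, and C5-C3 drops to a single bond. The product `Fc1cc(F)cc([C:5]2=[CH:4]CC[CH:8]=[C:3]2C(F)(F)F)c1` keeps the six-membered ring, now with two double bonds joined through C5-C3, and C4 and C8 are alkene carbons that each bear one hydrogen.

B3LYP-D3(BJ)/def2-SVP, gas phase, for energies, geometries and harmonic frequencies alike; in this class one molecule passes through the saddle point, and both barriers count from the reactant at its lowest located minimum. Zero-point energy is what a molecule's vibrations keep at absolute zero; a barrier takes in its change from starting point to saddle point. The barrier goes from 35.9 kcal/mol in electronic energy to 33.3 kcal/mol with zero-point energy: by -2.6 kcal/mol. 383 reactions of the class are counted: their median correction is -2.5 kcal/mol, and four of five run from -2.8 kcal/mol to -2.3 kcal/mol. Taking 2.5 kcal/mol off the electronic barrier of each of these reactions gave the one with zero-point energy to within 0.3 kcal/mol in at least four cases in five: the margin to keep. Here: 33.4 kcal/mol with the median correction, 33.3 kcal/mol by the calculation: 0.1 kcal/mol apart, inside the margin.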